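`C[Si](C)(C)[C@H:6]1[C:5](=O)[CH:9]=[C:2]1C(F)(F)F`

The bonds at stake lie among C2, C5, C6 and C9 in `C[Si](C)(C)[C@H:6]1[C:5](=O)[CH:9]=[C:2]1C(F)(F)F>>C[Si](C)(C)/[CH:6]=[C:2](/C(F)(F)F)[CH:9]=[C:5]=O`. The step drawn here, read from left to right, is an electrocyclic ring opening of a cyclobutenone to a vinylketene. The left side is a four-membered cyclic ketone with one double bond inside the ring, and the right side is an open chain that ends in a ketene unit. C5-C6 breaks, and it is the one sigma bond gone from the product side. No new sigma bond appears between any pair of atoms. The new features of the product are two double bonds: C2-C6 rises to a double bond and C5-C9 rises to a double bond, while C9-C2 drops to a single bond. C5 bears the carbonyl oxygen on the left and is the ketene carbon on the right, doubly bonded to C9 and to that oxygen. C6 bears the trimethylsilyl group and a hydrogen and is drawn as a stereocentre in the reactant; in the product it is an alkene carbon. The trifluoromethyl group sits on C2, and C9 bears a hydrogen. The product is drawn as one alkene isomer, with the trimethylsilyl group and the trifluoromethyl group trans across C2-C6. The two reaction energies told here are taken between the minima at the two ends of the path, as the product side's energy less the reactant side's; everything here is at B3LYP-D3(BJ)/def2-SVP in the gas phase, the geometries and harmonic frequencies too; the class is one in which one molecule becomes another; 298.15 K, every species an ideal gas at 1 atm. For this step the calculation gives a reaction energy of -2.9 kcal/mol in electronic energy and of -4.1 kcal/mol in free energy: its correction is -1.2 kcal/mol. By itself the entropy term is -0.9 kcal/mol: no molecule is gained or lost, so little free motion is traded for vibration or back; the remaining -0.3 kcal/mol of the correction comes from zero-point energy and thermal enthalpy. Taking every class together, over 550 computed steps in which one molecule becomes another, none larger than 23 non-hydrogen atoms, the middle one of the corrections is +0.7 kcal/mol; four in five stay between -1.8 kcal/mol and +3.6 kcal/mol; without a class to go by, the estimate is the electronic reaction energy plus 0.7 kcal/mol, give or take 2.9 kcal/mol. For the 127 steps counted in this class alone the correction has a median of -1.6 kcal/mol and spans -2.4 kcal/mol to -0.8 kcal/mol in four cases of five; the step told here stands inside that range. The class's rule gives a further step's reaction energy in free energy as its electronic reaction energy less 1.6 kcal/mol, give or take 0.8 kcal/mol (how far that range reaches from its median); such a margin covers the correction alone and says nothing of how accurate either reaction energy is. On this step, by the count of molecules alone, -2.9 kcal/mol plus 0.7 kcal/mol gives -2.2 kcal/mol, 1.9 kcal/mol from the computed -4.1 kcal/mol: inside the count's margin of 2.9 kcal/mol. Worked with the class's median, -2.9 kcal/mol less 1.6 kcal/mol comes to -4.5 kcal/mol, 0.4 kcal/mol from the computed -4.1 kcal/mol, inside the class's margin of 0.8 kcal/mol; on this step the class's rule is the closer of the two.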